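`C1CCC([C@@H:7]([CH:9]=[CH2:2])[S:5][C:4]#[N:1])C1>>C1CCC(/[CH:7]=[CH:9]/[CH2:2][N:1]=[C:4]=[S:5])C1`

`COc1cccc([C@H:7]([CH:9]=[CH2:2])[S:5][C:4]#[N:1])c1>>COc1cccc(/[CH:7]=[CH:9]/[CH2:2][N:1]=[C:4]=[S:5])c1`

Each of the two reactions drawn here, read from left to right, is a [3,3]-sigmatropic rearrangement of an allylic cyanate or thiocyanate to an isocyanate or isothiocyanate.

The single change between the two structures is the group on C7: the cyclopentyl member has a saturated ring of five carbons there, the 3-methoxyphenyl member a benzene ring with a methoxy group meta to C7. Everything else is shared. In each reactant C7 is a stereocentre carrying one hydrogen, that varied group, the sulfur S5 and the vinyl carbon C9; C9 is double-bonded to the terminal C2, and S5 is bonded to C4, which is triple-bonded to N1. In both reactions N1-C2 forms and S5-C7 breaks, in the same step, through a ring of six atoms: N1, C4, S5, C7, C9, C2. Around that ring the drawn bonds change as well: C4-S5 rises to a double bond, C7-C9 rises to a double bond, C9-C2 drops to a single bond, and N1-C4, triple in the reactant, is double in the product. The varied group sits directly on a reacting atom, the carbon that loses its bond to sulfur. Each product has C2 as a methylene bonded to N1, with the isothiocyanate end running through C4 to S5, and a trans C7-C9 double bond carrying the varied group on C7.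

The zero of both barriers is the reactant at its lowest located minimum; electronic energy and the level B3LYP-D3(BJ)/def2-SVP apply to every barrier here; which barrier is the lower is said only for gaps over 1.0 kcal/mol; one set of geometries, from the gas phase, serves both media.

In the gas phase, the cyclopentyl member has a barrier of 16.3 kcal/mol and the 3-methoxyphenyl member one of 12.3 kcal/mol; the 3-methoxyphenyl member's is the lower by 4.0 kcal/mol.

The cyclopentyl member comes to a barrier of 15.8 kcal/mol in a conductor-like polarizable continuum model of toluene, the 3-methoxyphenyl member to one of 11.7 kcal/mol; the 3-methoxyphenyl member's is the lower by 4.1 kcal/mol.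

Between the gas phase and the conductor-like model of toluene the two barriers move by -0.5 kcal/mol (the cyclopentyl member) and -0.6 kcal/mol (the 3-methoxyphenyl member); the gap between the two, counted as the 3-methoxyphenyl member's barrier less the cyclopentyl member's, changes from -4.0 kcal/mol to -4.1 kcal/mol, by 0.1 kcal/mol.

Taking the counted pairs of the class together, 212 pairs of 155 reactions, a single barrier moves by a median of 0.6 kcal/mol, the gap of a pair by a median of 0.4 kcal/mol, signs left aside; eight of ten gaps stay within 1.0 kcal/mol; of the 144 pairs with a called gap in the gas phase the order is the same in the conductor-like model of toluene for 140, the other way round for none and too close to call for 4; this pair is among those counted.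

When a further pair of the class is taken up, the estimate of the gap in the conductor-like model of toluene is the gap in the gas phase, to within 1.0 kcal/mol in eight cases of ten; against a gap's 0.4 kcal/mol, a barrier's own median move is 0.6 kcal/mol: more, but not twice as much; what is counted is what the change of medium does to a pair's gap, not the error of the continuum model.

Here the gap moves by 0.1 kcal/mol, which is within the allowance of 1.0 kcal/mol; the pair's order holds: the 3-methoxyphenyl member has the lower barrier in the gas phase and in the conductor-like model of toluene.

How often such an estimate holds was counted on some computed cases of the class; for further cases it may hold less often.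

The gas-phase barriers are better taken from ωB97M-V/def2-TZVP, which on the same geometries gives 24.8 kcal/mol for the cyclopentyl member and 22.8 kcal/mol for the 3-methoxyphenyl member.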